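`CC[CH:7]=[N+:3]=[N-:4].FC(F)(F)[C:2]#[C:1]C(F)(F)F`

Student's question: when the group on C7 changes, what happens to the barrier of this addition to the alkyne, and what else changes with it?

Let us begin with the drawing, and take the ethyl member as our example: `CC[CH:7]=[N+:3]=[N-:4].FC(F)(F)[C:2]#[C:1]C(F)(F)F>>CC[C@@H:7]1[N:3]=[N:4][C:1](C(F)(F)F)=[C:2]1C(F)(F)F`. The alkyne `FC(F)(F)[C:2]#[C:1]C(F)(F)F` is the same in all five members. C1 and C2 are joined by a triple bond, and each of them carries a trifluoromethyl group. Those two groups sit directly on the carbons that will react. The other partner is a diazo compound. In `CC[CH:7]=[N+:3]=[N-:4]`, C7 carries one hydrogen and the ethyl group, and it is doubly bonded to N3. N3 bears the positive formal charge, and N4, at the end of the chain, bears the negative one.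

Now look at what must happen. Two bonds form in the same step, C7-C2 and N4-C1, and the reacting atoms C7, N3, N4, C1 and C2 make up a ring of five atoms at the transition state. C7-N3 drops to a single bond. In the drawn product, N3 and N4 share a double bond, C1 and C2 share a double bond, and C7 is a ring carbon that keeps its hydrogen and its group.

So the one thing that varies sits directly on a reacting atom. In the ethyl member, a saturated carbon is bonded to C7. In the phenyl member, `[N-:4]=[N+:3]=[CH:7]c1ccccc1`, a ring carbon of a benzene ring is bonded to C7. In the acetyl member, `CC(=O)[CH:7]=[N+:3]=[N-:4]`, C7 is bonded to a carbonyl carbon, which also carries a methyl group. The other two members each belong beside one of these. The methyl member, `C[CH:7]=[N+:3]=[N-:4]`, has a saturated carbon on C7, as ethyl does, here with no further carbon attached. The 4-chlorophenyl member, `[N-:4]=[N+:3]=[CH:7]c1ccc(Cl)cc1`, has the benzene ring of phenyl, with a chlorine on the ring carbon opposite the bond to C7. That gives three kinds of atom on C7: a saturated carbon, a benzene ring carbon and a carbonyl carbon.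

What would one guess from the structures alone? One would expect the two trifluoromethyl groups to make the alkyne a very electron-poor partner, and the barrier should depend on how readily the diazo compound donates electron density from its carbon end. The forecaster reasoned that ethyl and methyl would be the best donors. It judged that ethyl would be a slightly stronger donor than methyl, and it expected that ethyl would sit marginally below methyl. The forecaster expected that phenyl conjugation would stabilize the reactant and would be partly lost at the transition state, and it expected the phenyl and 4-chlorophenyl members to sit above ethyl and methyl. The forecaster reasoned that the chlorine would make its member a slightly poorer donor than phenyl, so that member should sit just above phenyl. The forecaster expected that the carbonyl on C7 would drain electron density and that the acetyl member would have the highest barrier of the five.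

Time to turn to the calculation. What follows is electronic energy at ωB97M-V/def2-TZVP on geometries from B3LYP-D3(BJ)/def2-SVP in the gas phase, with each barrier counted from the separated molecules, wherever nothing else is named.

As to the ranking of the five, the blind forecast that the barriers would rise in the order the ethyl member, the methyl member, the phenyl member, the 4-chlorophenyl member and the acetyl member holds as far as the calculation tells them apart: in rising order of the barrier in electronic energy above the separated molecules at ωB97M-V/def2-TZVP//B3LYP-D3(BJ)/def2-SVP in the gas phase: the ethyl member, 1.6 kcal/mol; the methyl member, 2.8 kcal/mol; the phenyl member, 5.2 kcal/mol, and the 4-chlorophenyl member, 5.6 kcal/mol, about the same; the acetyl member, 10.7 kcal/mol. Across the series the calculation has a range of 9.1 kcal/mol between the lowest and the highest value of the barrier in electronic energy above the separated molecules at ωB97M-V/def2-TZVP//B3LYP-D3(BJ)/def2-SVP in the gas phase in the series. A second set of energies comes from the method that supplied the geometries. That set includes a -1.9 kcal/mol barrier in electronic energy above the separated molecules at B3LYP-D3(BJ)/def2-SVP in the gas phase for the ethyl member and a 7.2 kcal/mol barrier in electronic energy above the separated molecules at B3LYP-D3(BJ)/def2-SVP in the gas phase for the acetyl member.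

Now the reaction energies. In rising order of the reaction energy in electronic energy between the separate, relaxed molecules of the two sides at ωB97M-V/def2-TZVP//B3LYP-D3(BJ)/def2-SVP in the gas phase: the ethyl member, -66.9 kcal/mol, and the methyl member, -66.1 kcal/mol, about the same; the phenyl member, -59.7 kcal/mol, and the 4-chlorophenyl member, -59.3 kcal/mol, about the same; the acetyl member, -54.0 kcal/mol. Does the reaction energy go along with the barrier here?

Among the five members, in every pair that differs in both, the lower barrier in electronic energy above the separated molecules at ωB97M-V/def2-TZVP//B3LYP-D3(BJ)/def2-SVP in the gas phase goes with the lower reaction energy between the separate, relaxed molecules of the two sides; in one further pair the barrier differs though the reaction energy does not.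

The next quantity is the geometry of the transition state. Charges are IAO charges and bond orders are Wiberg bond orders in the IAO basis, at B3LYP-D3(BJ)/def2-SVP. The transition state is early in all five members. Take the new bond at C7 to begin with: in rising order of the length of C7-C2 at the transition state: the acetyl member, 2.23 Å; the 4-chlorophenyl member, 2.29 Å, and the phenyl member, 2.29 Å, and the methyl member, 2.31 Å, and the ethyl member, 2.32 Å, about the same. The other new bond is N4-C1, and for it, in rising order of the length of N4-C1 at the transition state: the acetyl member, 2.28 Å; the 4-chlorophenyl member, 2.32 Å, and the phenyl member, 2.32 Å, about the same; the methyl member, 2.38 Å, and the ethyl member, 2.39 Å, about the same. How does the N4-C1 distance at the transition state go along with the barrier?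

Among the five members, in every pair that differs in both, the lower barrier in electronic energy above the separated molecules at ωB97M-V/def2-TZVP//B3LYP-D3(BJ)/def2-SVP in the gas phase goes with the longer N4-C1 distance at the transition state; in one further pair the barrier differs though that distance does not.

Then the charges on the atoms of the diazo unit. In rising order of the charge on C7 at the transition state: the acetyl member, -0.17 e; the ethyl member, -0.14 e, and the methyl member, -0.13 e, and the 4-chlorophenyl member, -0.12 e, and the phenyl member, -0.12 e, about the same. At the far end of that unit, the calculation has N4 with a charge of -0.08 e at the transition state of the ethyl member, N4 with a charge of -0.06 e at the transition state of the phenyl member and N4 with a charge of -0.04 e at the transition state of the acetyl member.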